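`C[C:1](C)=[C:8]=O.C1[CH:3]=[CH:4]1>>C[C:1]1(C)[C:8](=O)[C@@H:3]2C[C@H:4]12`

`C[C:1](Cl)=[C:8]=O.C1[CH:3]=[CH:4]1>>C[C@@:1]1(Cl)[C:8](=O)[C@@H:3]2C[C@H:4]12`

The two reactions shown share their class: either one, taken from left to right as drawn, is a [2+2] cycloaddition of a ketene with an alkene to a cyclobutanone.

Common to the methyl member and the chloro member are cyclopropene, whose ring double bond is C3-C4, and a ketene unit in which C1 is double-bonded to C8 and C8 to oxygen, with a methyl group on C1. On the left-hand side of each reaction stand two separate molecules, a ketene and cyclopropene. On the right-hand side stands one bicyclic molecule, a cyclobutanone fused to a three-membered ring. The right-hand side has two bonds that the left-hand side lacks: C1-C4 and C8-C3 form. Each of C1-C8 and C3-C4 drops to a single bond. The one group that is changed stands beside that methyl group: a further methyl group in the methyl member, a chlorine atom in the chloro member. On both sides of each reaction it sits directly on C1, an atom whose bonds change.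

Right-hand side less left-hand side, taken between the separate, relaxed molecules of the two sides: that is either member's reaction energy; the same structures, optimised at B3LYP-D3(BJ)/def2-SVP, are used for both kinds of energy, and the harmonic frequencies come from that level; the four reaction energies are computed at B3LYP-D3(BJ)/def2-SVP for the gas phase; which member has the lower, that is the more negative, reaction energy is said only for differences above 1.0 kcal/mol; in the free energies the temperature is 298.15 K and each molecule is an ideal gas at 1 atm; where two molecules become one, the free motion of two is traded for vibration in one, and the entropy so lost puts the reaction energy in free energy above the electronic one. The reaction energies in electronic energy are -56.0 kcal/mol (the methyl member) and -63.6 kcal/mol (the chloro member); the chloro member's reaction energy is the lower of the two, by 7.6 kcal/mol. In free energy the methyl member shows a reaction energy of -38.5 kcal/mol, the chloro member one of -45.9 kcal/mol, so that the chloro member lies 7.4 kcal/mol lower. Subtracting the methyl member's reaction energy from the chloro member's gives the energy of a formal exchange: the chloro member's reaction forwards, the methyl member's backwards. The step from electronic energy to free energy changes the reaction energy of the methyl member by +17.5 kcal/mol and that of the chloro member by +17.7 kcal/mol; the difference was -7.6 kcal/mol and becomes -7.4 kcal/mol: a change of 0.2 kcal/mol. In this class, where 45 pairs of 58 reactions are counted, a reaction energy shifts by 17.1 kcal/mol in the median, a difference by 0.4 kcal/mol (sizes only); eight in ten differences change by 0.6 kcal/mol at most; for the 39 pairs that can be ranked in electronic energy, the ranking in free energy is the same in 38, reversed in none and too close to call in 1; that count includes this pair. If a further pair from the class is to be judged, no correction is applied: the difference in electronic energy is taken over in free energy, and eight times out of ten that misses by 0.6 kcal/mol or less; the ranking is kept in 38 of 39 ranked pairs; for a single reaction energy the median shift is 17.1 kcal/mol, two times the difference's 0.4 kcal/mol or more; the 0.6 kcal/mol reflects how the differences scatter, not how accurate the harmonic treatment is. For this pair the rule is off by 0.2 kcal/mol, a miss within the 0.6 kcal/mol that covers eight pairs in ten; in electronic energy as in free energy, the lower reaction energy belongs to the chloro member.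

How often such an estimate holds was counted on some computed cases of the class; for further cases it may hold less often.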